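I start with what the forecaster could see. It saw the drawn reaction, `C=[CH:8][NH:7][C:4](C)(C)[NH2:2]>>C=[C-:8][NH+:7]=[C:4](C)C.[NH3:2]`. It saw the list of bonds that change, the level and the medium. It saw no number of the calculation.

I read the structures myself. The reactant is `C=[CH:8][NH:7][C:4](C)(C)[NH2:2]`. C4 carries two methyl groups and two nitrogens, N2 and N7. N7 is joined to C8, and C8 carries H8. The products are `C=[C-:8][NH+:7]=[C:4](C)C` and `[NH3:2]`. C4-N2 breaks. C8-H8 breaks. N2-H8 forms. As drawn, the fragment that remains has a positive formal charge on N7 and a negative one on C8.

Now the forecaster's reasoning. The forecaster thought that a hydrogen on a vinylic carbon would be hard to pull off toward a weakly basic nitrogen. It reasoned that the charge-separated product should find nothing around it to steady it. The forecaster judged that the methyl groups on C4 and the lone pair on N7 would help somewhat, but that the step should stay strongly uphill. It thought the cyclic hydrogen transfer would need a bent, compressed geometry. From all this a high barrier was expected. The forecaster reasoned that so endothermic a step should have a late transition state. It expected C4-N2 to be well stretched there, and it expected H8 to be far along toward N2 with C8-H8 already lengthened.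

Now the calculation. I take the geometry before anything else. I begin with the bond to hydrogen that has to go. The optimised reactant has a C8-H8 distance of 1.09 Å at the reactant end of the path, and the saddle point has a C8-H8 distance of 1.78 Å at the transition state. The forecast of 1.40 Å for C8-H8 was 0.38 Å too short. On the receiving side I find an N2-H8 distance of 1.11 Å.

Next the leaving nitrogen. The starting value is a C4-N2 distance of 1.46 Å at the reactant end of the path, and at the saddle point I read a C4-N2 distance of 1.97 Å at the transition state. On this second length, the forecast of 2.15 Å for C4-N2 was 0.18 Å too long.

How high is the climb? A convention comes in here: barriers are counted from the minimum at the reactant end of the path; unless something else is named they are given in electronic energy, in the gas phase, at ωB97M-V/def2-TZVP//B3LYP-D3(BJ)/def2-SVP. The computed path has a barrier in electronic energy above the minimum at the reactant end of the path at ωB97M-V/def2-TZVP//B3LYP-D3(BJ)/def2-SVP in the gas phase that comes to 69.8 kcal/mol. The blind forecast of 58.0 kcal/mol for the barrier in electronic energy above the minimum at the reactant end of the path at ωB97M-V/def2-TZVP//B3LYP-D3(BJ)/def2-SVP in the gas phase was 11.8 kcal/mol too low.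

How far have the bonds come at the top? I need one more convention: charges are IAO charges and bond orders are Wiberg bond orders in the IAO basis, at B3LYP-D3(BJ)/def2-SVP. For the hydrogen, C8-H8 has covered 78% of the way to its product bond order at the transition state, and N2-H8 has covered 77% of the way to its product bond order. For the departing nitrogen, C4-N2 has covered 57% of the way to its product bond order. I also note that on average the three forming and breaking bonds stand at 71% of their change in bond order. As to where the saddle point lies on the path, the blind forecast that the transition state would be late holds: the transition state is late.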